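Bonds to make and break in `FC(F)(F)[C:4]([O:1][CH2:8][C:2](Oc1ccccc1)=[CH2:9])=[NH:6]>>FC(F)(F)[C:4](=[O:1])[NH:6][CH2:9][C:2](Oc1ccccc1)=[CH2:8]`: N6-C9 forms and O1-C8 breaks, one nitrogen-carbon bond gained and one oxygen-carbon bond lost in a single drawn step. Note to self on the starting material: it is an imidate, with C4 as its central carbon. C4 carries a double bond to the nitrogen N6, a single bond to the oxygen O1, and a trifluoromethyl group. N6 has one hydrogen on it and nothing else besides C4. O1 links C4 to the methylene carbon C8, C8 is joined to C2, and C2 has a double bond to the methylene end C9. The one substituent on the allyl part is a phenoxy group, attached through its oxygen to the middle carbon C2; C8 and C9 each carry two hydrogens. The reacting atoms O1, C8, C2, C9, N6 and C4 make up a ring of six atoms at the transition state, a chair. Around that ring, C4-O1 rises to a double bond, N6-C4 drops to a single bond, C8-C2 rises to a double bond, and C2-C9 drops to a single bond. The product is an amide: C4 is now a carbonyl carbon, N6 now bears C9, and C8 is now the methylene end of the alkene.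

Of this reaction's class 33 reactions are computed by us and summarised on a card (the numbers of one class's reactions, counted together); each is, as drawn, a [3,3]-sigmatropic rearrangement of an allylic imidate to an amide (the Overman type); without exception they start from an allyl trifluoroacetimidate with a group on the middle carbon, or an (E) or (Z) group on the far end carbon of the allyl part, or an allyl trichloroacetimidate with an (E) group on the far end carbon of the allyl part; the card takes, of each reaction, the path that passes through a chair-shaped saddle point. The setting: electronic energy, ωB97M-V/def2-TZVP//B3LYP-D3(BJ)/def2-SVP, the gas phase; a barrier is measured from the minimum at the reactant end of the path. 34.1 kcal/mol is the card's median barrier, and 27.9 kcal/mol to 38.6 kcal/mol holds eight of ten of its barriers. With each member left out in turn, the median of the others misses its barrier by 3.8 kcal/mol on the mean and comes within two kcal/mol for 33% of them. The estimate for this reaction is 33.8 kcal/mol: the median of the members beside it. Computed for this reaction itself, the barrier is 39.2 kcal/mol. Held against the range that eight in ten of the card's barriers fill, this barrier lies over its upper end. At 5.4 kcal/mol too low, the estimate's miss is larger than the card's mean error of 3.8 kcal/mol. At the saddle point, eight of ten of the card's reactions show N6-C9 at 2.18 Å to 2.26 Å; estimate 2.22 Å, calculation 2.21 Å; eight of ten of the card's reactions show O1-C8 at 1.96 Å to 2.05 Å; estimate 2.01 Å, calculation 2.03 Å.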